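Which number is the barrier of this step, when one saddle point can be quoted in several ways?

Look at the ring of five atoms in which the bonds change, in this reaction: `C1CC1[N+:8](=[CH2:3])[O-:5].C[C:7]#[C:4]c1ccccc1Cl>>C[C:7]1=[C:4](c2ccccc2Cl)[O:5][N:8](C2CC2)[CH2:3]1`. C3, N8 and O5 come from the first molecule, where N8 carries the cyclopropyl group and a positive formal charge, and O5 carries a negative one. C7 and C4 come from the second molecule, with the methyl group on C7 and the chlorophenyl ring on C4. Two bonds form, C3-C7 and O5-C4. C3-N8 drops to a single bond, and C7-C4 drops to a double bond. The step drawn here, read from left to right, is a 1,3-dipolar cycloaddition of a nitrone to an alkyne.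

So how high is the saddle point on the way there? In which kind of energy, and counted from where?

We need one reference to begin with. Unless something else is named, an energy here is an electronic energy at ωB97M-V/def2-TZVP on geometries from B3LYP-D3(BJ)/def2-SVP in the gas phase and a barrier is counted from the separated molecules. For this step the calculation gives a 14.1 kcal/mol barrier at ωB97M-V/def2-TZVP//B3LYP-D3(BJ)/def2-SVP in the gas phase, in electronic energy, above the separated molecules.

Now let us walk through the kinds of energy, one at a time. With the zero-point term, the saddle point stands at a 15.0 kcal/mol barrier at ωB97M-V/def2-TZVP//B3LYP-D3(BJ)/def2-SVP in the gas phase, in electronic energy with zero-point energy, above the separated molecules. Enthalpy brings a 14.7 kcal/mol barrier at ωB97M-V/def2-TZVP//B3LYP-D3(BJ)/def2-SVP in the gas phase, in enthalpy, above the separated molecules.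

The next kind needs a short definition: the free energy of activation is the free energy of the transition state minus that of the starting point, at a stated temperature and standard state. The harmonic treatment yields a 28.1 kcal/mol barrier at ωB97M-V/def2-TZVP//B3LYP-D3(BJ)/def2-SVP in the gas phase, in free energy (harmonic, 1 atm), above the separated molecules. The low modes after Grimme give a 28.9 kcal/mol barrier at ωB97M-V/def2-TZVP//B3LYP-D3(BJ)/def2-SVP in the gas phase, in free energy (low modes after Grimme, 1 atm), above the separated molecules. A change of standard state leads to a 26.2 kcal/mol barrier at ωB97M-V/def2-TZVP//B3LYP-D3(BJ)/def2-SVP in the gas phase, in free energy (harmonic, 1 M), above the separated molecules, and with the Grimme low modes to a 27.0 kcal/mol barrier at ωB97M-V/def2-TZVP//B3LYP-D3(BJ)/def2-SVP in the gas phase, in free energy (low modes after Grimme, 1 M), above the separated molecules.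

From where is the count made? From the complex that the two partners form, the count comes to a 20.8 kcal/mol barrier at ωB97M-V/def2-TZVP//B3LYP-D3(BJ)/def2-SVP in the gas phase, in electronic energy, above the complex of the two partners. The free energy from the same complex stands at a 22.6 kcal/mol barrier at ωB97M-V/def2-TZVP//B3LYP-D3(BJ)/def2-SVP in the gas phase, in free energy (low modes after Grimme, 1 M), above the complex of the two partners.

How far apart do the two zeros lie? Counted from the complex of the two partners the barrier in electronic energy at B3LYP-D3(BJ)/def2-SVP in the gas phase is 8.6 kcal/mol higher than counted from the separated molecules. The depth of the complex is no sharp number here: in a double-zeta basis close partners borrow each other's basis functions, and that lowers both the complex and the transition state by a few kcal/mol against the separated molecules.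

Where does the step lead? The path has a -38.9 kcal/mol reaction energy at ωB97M-V/def2-TZVP//B3LYP-D3(BJ)/def2-SVP in the gas phase, in electronic energy, between the minima at the two ends of the path. It also shows a -35.6 kcal/mol reaction energy at B3LYP-D3(BJ)/def2-SVP in the gas phase, in electronic energy, between the minima at the two ends of the path.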